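`C[C@@H:4]1[CH:3]=[C:7](Br)[CH2:1][N:2]=[N:5]1`

Start with what hangs on the two carbons that carry the nitrogens. C4 bears a methyl group and one hydrogen, and it is a stereocentre as drawn. C1 bears two hydrogens and no other group. Next door to C1 stands C7, which carries a bromine atom, and next door to C4 stands C3, which carries one hydrogen.

The whole molecule is `C[C@@H:4]1[CH:3]=[C:7](Br)[CH2:1][N:2]=[N:5]1`. It is a single six-membered ring. Two neighbouring nitrogen atoms in it are joined by a double bond, and on the opposite side of the ring sits one carbon-carbon double bond. The ring has two substituents, the methyl group and the bromine atom, and they stand on different carbons.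

The reaction as drawn is `C[C@@H:4]1[CH:3]=[C:7](Br)[CH2:1][N:2]=[N:5]1>>C/[CH:4]=[CH:3]/[C:7](Br)=[CH2:1].[N:2]#[N:5]`. The ring comes apart at both carbon-nitrogen links: C4-N5 breaks and C1-N2 breaks. The two nitrogen atoms leave as `[N:2]#[N:5]`, dinitrogen, and N2-N5 becomes its triple bond. In the carbon chain left behind, C4-C3 rises to a double bond, C7-C1 rises to a double bond, and C3-C7 drops to a single bond.

The organic product is `[CH2:1]=[C:7](Br)/[CH:3]=[CH:4]/C`, an open chain of four carbons with two double bonds, plus the methyl group. That methyl group stays on C4, which is now an alkene carbon and no longer a stereocentre. The alkene at C4 is drawn trans. The bromine atom stays on C7, an inner carbon of the diene, and C1 is now the bare methylene end beside it. C3 keeps its hydrogen. Every atom of the ring is accounted for in the two products, and no other reagent takes part.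

This reaction's class has a card, which rests on 36 reactions of our own computing; each is, as drawn, a retro-Diels-Alder loss of dinitrogen from a 3,6-dihydropyridazine to a diene, and has a path that joins its two ends; all of them start from a 3,6-dihydropyridazine with groups beside nitrogen and on the double bond, and vary in the group on a double-bond carbon of 3,6-dihydropyridazine, with a fixed methyl group on the saturated ring carbon on the far side of the double bond. The level is ωB97M-V/def2-TZVP//B3LYP-D3(BJ)/def2-SVP in the gas phase, the energies are electronic, and a barrier counts from the minimum at the reactant end of the path. On the card the middle eight tenths of the barriers run from 11.6 kcal/mol to 12.9 kcal/mol, around a median of 12.3 kcal/mol. As an estimate for a member left out, the median of the others has a mean absolute error of 0.5 kcal/mol; for 97% of the members it lies within two kcal/mol. Left out in its turn, this reaction is given 12.3 kcal/mol. Its calculated barrier is 11.8 kcal/mol. This barrier lies inside the span in which eight of ten of the card's barriers lie. At 0.5 kcal/mol too high, the estimate's miss is about as large as the card's mean error of 0.5 kcal/mol. At the saddle point, for C4-N5 the card's middle eight tenths run from 1.84 Å to 1.90 Å, the card's estimate is 1.88 Å, the calculated length 1.84 Å; for C1-N2 the card's middle eight tenths run from 1.74 Å to 1.81 Å, the card's estimate is 1.77 Å, the calculated length 1.81 Å. The saddle point is early, judged by how far the bond changes have come.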